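`O=c1o[cH:8][cH:3][cH:5][c:7]1F.COB(OC)[C:4]#[CH:6]>>COB(OC)[C:4]1=[CH:6][C@@H:8]2OC(=O)[C@@:7]1(F)[CH:5]=[CH:3]2`

`O=c1o[cH:8][cH:3][cH:5][c:7]1F.COc1ccc([C:4]#[CH:6])cc1>>COc1ccc([C:4]2=[CH:6][C@H:8]3OC(=O)[C@:7]2(F)[CH:5]=[CH:3]3)cc1`

The pair shown is made of two reactions of a single class: from left to right as drawn, a Diels-Alder reaction of a 2-pyrone with an alkyne each time.

A single group separates the two reactions: the substituent on C4. The dimethoxyboryl member has a boron atom bearing two methoxy groups bonded to C4; the 4-methoxyphenyl member has a carbon of a benzene ring bonded there, with a methoxy group para to that carbon. The left-hand side of each reaction holds two molecules, the same fluorinated pyrone and a terminal alkyne. The pyrone ring runs from the carbonyl carbon through the ring oxygen to C8, C3, C5 and C7 and back to the carbonyl carbon, with fluorine on C7. The alkyne has its triple bond between C4 and C6, with hydrogen on C6. The right-hand side of each reaction holds one bicyclic molecule, in which C7 and C8 are the bridgeheads, joined by three bridges of two atoms each: C4 and C6, C5 and C3, and the carbonyl carbon with the ring oxygen. Two bonds form, C7-C4 and C8-C6, and no pair of bonded atoms comes apart. C4-C6 drops to a double bond, C7-C5 and C3-C8 drop to single bonds, and C5-C3 rises to a double bond. The changed group therefore sits directly on an atom whose bonds change: on the left-hand side on an alkyne carbon, on the right-hand side on an alkene carbon that is also bonded to the bridgehead C7.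

The structures of reactants and products were optimised once, in the gas phase, and both media use them; which member has the lower, that is the more negative, reaction energy is said only for differences above 1.0 kcal/mol; for both members the reaction energy is taken between the separate, relaxed molecules of the two sides, right-hand side less left-hand side; what is compared throughout is the electronic reaction energy at B3LYP-D3(BJ)/def2-SVP. In the gas phase, -35.7 kcal/mol is computed as the reaction energy of the dimethoxyboryl member, -37.5 kcal/mol as that of the 4-methoxyphenyl member; the two differ by 1.8 kcal/mol, with the 4-methoxyphenyl member the lower. In a conductor-like polarizable continuum model of acetonitrile the dimethoxyboryl member shows a reaction energy of -32.9 kcal/mol, the 4-methoxyphenyl member one of -35.4 kcal/mol; the two differ by 2.5 kcal/mol, with the 4-methoxyphenyl member the lower. Subtracting the dimethoxyboryl member's reaction energy from the 4-methoxyphenyl member's gives the energy of a formal exchange: the 4-methoxyphenyl member's reaction forwards, the dimethoxyboryl member's backwards. The dimethoxyboryl member's reaction energy shifts by +2.8 kcal/mol between the gas phase and the conductor-like model of acetonitrile; the 4-methoxyphenyl member's shifts by +2.1 kcal/mol; the difference reads -1.8 kcal/mol in the gas phase and -2.5 kcal/mol in the conductor-like model of acetonitrile and so changes by 0.7 kcal/mol. The count for this class covers 533 pairs built from 315 reactions: 0.5 kcal/mol is the median size of a difference's change, 2.0 kcal/mol that of a reaction energy's shift; in eight pairs out of ten the change is 0.9 kcal/mol or less; of 414 pairs with a lower member in the gas phase, that member is still the lower in the conductor-like model of acetonitrile in 383, the other one in none, and the call is too close in 31; that count includes this pair. For one more pair from the class, the difference in the conductor-like model of acetonitrile can be put equal to the one in the gas phase, a rule that is off by 0.9 kcal/mol or less eight times out of ten; the ranking is kept in 383 of 414 ranked pairs; single reaction energies are shifted at least twice as much, 2.0 kcal/mol against 0.5 kcal/mol in the median; the counts compare one setting with the other and give no verdict on the continuum model. Carried over unchanged, this pair's difference would be off by 0.7 kcal/mol, within the 0.9 kcal/mol allowed; in the gas phase as in the conductor-like model of acetonitrile, the lower reaction energy belongs to the 4-methoxyphenyl member.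

How often such an estimate holds was counted on some computed cases of the class; for further cases it may hold less often.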